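In `C1C[N+:3]([O-:1])=[CH:6]C1.c1coc(C[C:7]#[CH:4])n1>>c1coc(C[C:7]2=[CH:4][C@H:6]3CCC[N:3]3[O:1]2)n1` two bonds have to be made, C6-C4 and O1-C7, and none has to be broken. As drawn, from left to right, this step is a 1,3-dipolar cycloaddition of a nitrone to an alkyne. The nitrone `[O-:1][N+:3]1=[CH:6]CCC1` is a five-membered ring of N3, C6 and three methylene carbons; N3 bears a formal positive charge, the exocyclic O1 bears a formal negative one, and C6, double-bonded to N3, carries one hydrogen. The alkyne `[CH:4]#[C:7]Cc1ncco1` is terminal: C4 carries a hydrogen, and C7 carries a methylene group that links it to the ring carbon lying between the oxygen and the nitrogen of an oxazole. The product `[CH:4]1=[C:7](Cc2ncco2)[O:1][N:3]2CCC[C@H:6]12` is a neutral bicycle with no formal charges. Its new five-membered ring contains O1, N3, C6, C4 and C7, and it shares the edge between N3 and C6 with the original ring. Within the new ring, C6-N3 drops to a single bond, and C4-C7, the triple bond of the alkyne, drops to a double bond. C6, now bonded to C4, is a stereocentre, drawn as one configuration; C7 carries O1 and the methylene group leading to the oxazole. The energies are electronic, in the gas phase; one set of geometries, optimised at B3LYP-D3(BJ)/def2-SVP, serves both levels; reaction energies are differences between the separate, relaxed molecules of the two sides. This step's reaction energy reads -45.4 kcal/mol at B3LYP/def2-SVP and -52.9 kcal/mol at B3LYP-D3(BJ)/def2-SVP: the reaction energy shifts by -7.5 kcal/mol. Over 416 counted steps of this class, shifts run from -8.7 kcal/mol to -5.4 kcal/mol in eight cases of ten, with a median of -6.9 kcal/mol; this step, one of those counted, lies inside that span. For a further step of this class, take 6.9 kcal/mol off the value at B3LYP/def2-SVP, and the result estimates its reaction energy at B3LYP-D3(BJ)/def2-SVP, give or take 1.8 kcal/mol, that span's farthest reach from its median; the margin is on the shift between the two levels alone, not on how accurate either level is. On this step: -45.4 kcal/mol less 6.9 kcal/mol gives -52.3 kcal/mol; the calculation at B3LYP-D3(BJ)/def2-SVP has -52.9 kcal/mol, 0.6 kcal/mol away, inside the margin.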